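Bonds to make and break, all in `CC[C:5](C(=[OH+])[C:2](F)=[CH2:7])=[CH2:6]>>CC[C:5]1=C(O)[C+:2](F)[CH2:7][CH2:6]1`: C7-C6, C7-C2, C5-C6. As drawn, from left to right, this step is a Nazarov cyclisation.

Start with the reactant, `[CH2:7]=[C:2](F)C(=[OH+])[C:5](=[CH2:6])CC`. Its skeleton is an open chain of five carbons: C6, C5, an unlabelled central carbon, C2, C7. The central carbon carries the oxygen, drawn as a protonated carbonyl: a double bond to an oxygen that also holds a hydrogen, and that oxygen bears the formal positive charge. On either side of the central carbon stands an alkene. One is C5 double-bonded to the methylene C6, and C5 also bears an ethyl group. The other is C2 double-bonded to the methylene C7, and C2 also bears a fluorine. Both chain ends, C6 and C7, are plain methylene ends, and the two substituents stand on C5 and C2, the atoms flanking the central carbon.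

Now the changes. The one new bond is C7-C6, joining the two methylene ends. Nothing on the list breaks outright. C7-C2 drops to a single bond, and C5-C6 drops to a single bond. Both sides hold the same atoms, so this is one molecule rearranging, with one positive charge overall.

The product, `CC[C:5]1=C(O)[C+:2](F)[CH2:7][CH2:6]1`, has a five-membered all-carbon ring, made of C5, C6, C7, C2 and the old central carbon. New in it: C6 and C7 are ring methylenes, the central carbon bears a hydroxyl group and a double bond to C5, and C2, still holding its fluorine, bears the formal positive charge.

In this class one molecule passes through the saddle point; level, geometries and harmonic frequencies: B3LYP-D3(BJ)/def2-SVP, gas phase; both barriers count from the reactant at its lowest located minimum. Added here is the change in zero-point energy, the energy that a molecule's vibrations keep even at absolute zero. The barrier goes from 14.5 kcal/mol in electronic energy to 13.7 kcal/mol with zero-point energy: by -0.8 kcal/mol. In the 133 reactions counted for this class the median correction is -0.8 kcal/mol, four in five from -1.0 kcal/mol to -0.5 kcal/mol. What to try on a further reaction of the class: take off 0.8 kcal/mol, allow a margin of 0.3 kcal/mol; at least four cases in five stayed inside that. 14.5 kcal/mol less 0.8 kcal/mol leaves 13.7 kcal/mol; computed: 13.7 kcal/mol; the gap, 0.0 kcal/mol, lies inside the margin.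

How often such an estimate holds was counted on some computed cases of the class; for further cases it may hold less often.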